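In `CC(C)/[CH:6]=[S+:3]/[O-:5].Fc1c(F)c(F)c([CH:7]=[CH2:4])c(F)c1F>>CC(C)[C@H:6]1[S:3][O:5][C@H:7](c2c(F)c(F)c(F)c(F)c2F)[CH2:4]1`, C6 of the first molecule carries an isopropyl group and a hydrogen and is doubly bonded to S3, which bears a formal positive charge and is joined to O5, which bears a formal negative charge. In the second molecule, C7 carries the pentafluorophenyl ring, with its five fluorine atoms, and C4 is a methylene end. The step drawn here, read from left to right, is a 1,3-dipolar cycloaddition of a sulfine (a thiocarbonyl oxide) to an alkene. C6-C4 and O5-C7 form, while C6-S3 drops to a single bond and C4-C7 drops to a single bond. The product holds S3 and O5 side by side in a five-membered ring. The transition state on this path is exo, with the pentafluorophenyl group as the reference group.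

The forecaster judged sulfines to be moderate dipoles. The forecaster expected the pentafluorophenyl ring to pull electron density out of the alkene and to lower the barrier. The isopropyl group on C6 was expected to raise it. The forecaster concluded that the barrier would be that of a moderate dipole, short of the most reactive ones. For the reaction energy, the forecaster reasoned that two new single bonds would replace one weak carbon-sulfur pi bond and the alkene's pi bond. The five-membered ring should cost some penalty, but the step was still expected to release energy overall.

How high is the barrier, then? This one saddle point can be quoted as several numbers, each correct for its own kind of energy. For what follows, the level is ωB97M-V/def2-TZVP//B3LYP-D3(BJ)/def2-SVP in the gas phase and the energies are given in electronic energy, unless something else is named; a barrier is counted from the separated molecules. The saddle point presents a barrier of 16.7 kcal/mol in electronic energy above the separated molecules at ωB97M-V/def2-TZVP//B3LYP-D3(BJ)/def2-SVP in the gas phase. The blind forecast of 17.0 kcal/mol for the barrier in electronic energy above the separated molecules at ωB97M-V/def2-TZVP//B3LYP-D3(BJ)/def2-SVP in the gas phase was 0.3 kcal/mol too high, which counts as a hit.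

Zero-point energy is the energy of vibration that a molecule keeps even in its lowest vibrational state. With that term, the step shows a barrier of 18.0 kcal/mol in electronic energy with zero-point energy above the separated molecules at ωB97M-V/def2-TZVP//B3LYP-D3(BJ)/def2-SVP in the gas phase. Going from electronic energy to electronic energy with zero-point energy at B3LYP-D3(BJ)/def2-SVP in the gas phase raises the barrier, counted from the separated molecules, by 1.4 kcal/mol. Enthalpy comes next, with a barrier of 17.5 kcal/mol in enthalpy above the separated molecules at ωB97M-V/def2-TZVP//B3LYP-D3(BJ)/def2-SVP in the gas phase. Going from electronic energy to enthalpy at B3LYP-D3(BJ)/def2-SVP in the gas phase moves the barrier, counted from the separated molecules, by 0.9 kcal/mol, which counts as about the same. For free energy, the calculation yields a barrier of 31.3 kcal/mol in free energy (harmonic, 1 atm) above the separated molecules at ωB97M-V/def2-TZVP//B3LYP-D3(BJ)/def2-SVP in the gas phase. Going from electronic energy to free energy (harmonic, 1 atm) at B3LYP-D3(BJ)/def2-SVP in the gas phase raises the barrier, counted from the separated molecules, by 14.6 kcal/mol. Treating the low modes after Grimme gives a barrier of 32.6 kcal/mol in free energy (low modes after Grimme, 1 atm) above the separated molecules at ωB97M-V/def2-TZVP//B3LYP-D3(BJ)/def2-SVP in the gas phase. Going from electronic energy to free energy (low modes after Grimme, 1 atm) at B3LYP-D3(BJ)/def2-SVP in the gas phase raises the barrier, counted from the separated molecules, by 16.0 kcal/mol. A change of standard state brings a barrier of 29.4 kcal/mol in free energy (harmonic, 1 M) above the separated molecules at ωB97M-V/def2-TZVP//B3LYP-D3(BJ)/def2-SVP in the gas phase, and with the Grimme treatment a barrier of 30.7 kcal/mol in free energy (low modes after Grimme, 1 M) above the separated molecules at ωB97M-V/def2-TZVP//B3LYP-D3(BJ)/def2-SVP in the gas phase.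

Where does the step lead? The calculation finds a reaction energy of -34.3 kcal/mol in electronic energy between the separate, relaxed molecules of the two sides at ωB97M-V/def2-TZVP//B3LYP-D3(BJ)/def2-SVP in the gas phase. The blind forecast of -32.0 kcal/mol for the reaction energy in electronic energy between the separate, relaxed molecules of the two sides at ωB97M-V/def2-TZVP//B3LYP-D3(BJ)/def2-SVP in the gas phase was 2.3 kcal/mol too high. The path has a reaction energy of -27.0 kcal/mol in electronic energy between the minima at the two ends of the path at ωB97M-V/def2-TZVP//B3LYP-D3(BJ)/def2-SVP in the gas phase. Its geometry level has a reaction energy of -30.2 kcal/mol in electronic energy between the minima at the two ends of the path at B3LYP-D3(BJ)/def2-SVP in the gas phase.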